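Let us put both sides of the step on the board before anybody says anything about it: `c1cccc(Cn2n(C[C:5]#[CH:6])c3c(c2=O)cc([N+](=O)[O-])cc3)c1.C1CCCCC1[N:1]=[N+:7]=[N-:3]>>n1(C[c:5]2[n:3][n:7][n:1]([cH:6]2)C2CCCCC2)c2c(c(=O)n1Cc1ccccc1)cc(cc2)[N+]([O-])=O`.

The forecaster thought the alkyne was not activated. The forecaster saw the structures, the bonds that change, the method and what was asked, but no number. It reasoned that the methylene link to the ring nitrogen would pull only mildly. It judged the nitro group too remote and too poorly connected to lower the acceptor orbital of the alkyne much. The cyclohexyl group should act as a plain alkyl donor. The forecaster argued that the main cost would be bending azide and alkyne out of their linear shapes, and it expected little of that cost to be repaid early. The barrier should then be typical of simple alkyl azides with propargyl-type alkynes. The forecaster assumed that dispersion contact between the large partners would trim that figure slightly.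

The forecaster judged the transition state early because the ring closure should be strongly exothermic. It expected the two forming bonds to differ only slightly in length. The forecaster reasoned that C6 was open and that N1 carried the larger share of the donor orbital of the azide. It therefore expected C6-N1 to be the shorter of the two. The methylene substituent on C5 should hold C5-N3 back a little.

Now we read the drawn sides ourselves. In the reactants C5 and C6 are joined by the triple bond, with a hydrogen on C6 and the methylene group on C5. N1, N7 and N3 make up the azide chain, with the cyclohexyl ring on N1. In the product C5, C6, N1, N7 and N3 make up the triazole ring, with C6 bonded to N1 and C5 bonded to N3.

Read left to right, the step is a cycloaddition of an azide to a terminal alkyne that gives the 1,4-triazole.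

A neural network potential named OrbMol v2 yielded both energies and geometries. The potential was trained to match ωB97M-V with def2-TZVPD. A small network trained on related steps at the potential's target DFT level corrected geometries and energies alike.

Counting starts at the separate molecules, with gas-phase electronic energy.

How high does this step stand? The calculation finds an activation barrier of 17.9 kcal/mol. The path began from a single initial conformer.

The blind guess of 19.0 kcal/mol for the barrier proved 1.1 kcal/mol too high.

Beside it on the board we write a -77.9 kcal/mol reaction energy between the separate, relaxed molecules of the two sides.

Let us turn to the bonds themselves. GFN2-xTB supplied the Wiberg bond orders and the charges. The saddle point shows C6-N1 with a bond order of 0.27 at the transition state and C5-N3 with a bond order of 0.25. In the same structure the alkyne carbons appear as C6-C5 with a bond order of 2.59. The azide chain appears as N1-N7 with a bond order of 1.48 and N7-N3 with a bond order of 2.09.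

We mark the product distances on the board as well, a C6-N1 distance of 1.35 Å at the path's end and a C5-N3 distance of 1.36 Å at the end of the path.

That leaves the geometry of the saddle point. The optimised structure has C6-N1 of length 2.10 Å at the saddle.

The guess of 2.14 Å for C6-N1 turned out 0.04 Å too long.

On the other forming bond, the same structure has C5-N3 of length 2.19 Å at the saddle point.

The forecast of 2.20 Å for C5-N3 was 0.01 Å too long.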